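`Br[c:3]1o[cH:4][cH:6][cH:7]1.C=C[CH:1]=[O:8]`

C4-C1 and C3-O8 are the bonds to be made in `Br[c:3]1o[cH:4][cH:6][cH:7]1.C=C[CH:1]=[O:8]>>C=C[C@H:1]1[C@@H:4]2O[C@@:3](Br)([CH:7]=[CH:6]2)[O:8]1`. As drawn, from left to right, this step is a hetero-Diels-Alder reaction of a diene with a heterodienophile. The diene is the bromofuran `Br[c:3]1[cH:7][cH:6][cH:4]o1`, a five-membered ring of four carbons and one oxygen. In this ring C3 is bonded to the ring oxygen and carries the bromine, C4 is bonded to the same oxygen from the other side and carries a hydrogen, and C6 and C7, each with one hydrogen, link C4 to C3. Written with localised double bonds, the diene has them at C7-C3 and C4-C6, with C6-C7 as the single bond between them, and its two termini are C3 and C4. The heterodienophile is the aldehyde `C=C[CH:1]=[O:8]`. Its carbonyl group is C1-O8, and C1 carries a hydrogen and a vinyl group, whose two carbons bear no labels and whose bonds are not among those that change. The two partners join with C1 on C4 and O8 on C3, so the hydrogen-bearing terminus of the diene takes the carbonyl carbon and the bromine-bearing terminus takes the carbonyl oxygen. C7-C3 and C4-C6 each drop to a single bond, C6-C7 rises to a double bond, and C1-O8 drops to a single bond. At the saddle point, which is the endo one, the reacting atoms form a ring of six atoms. The product `C=C[C@@H:1]1[O:8][C@:3]2(Br)[CH:7]=[CH:6][C@H:4]1O2` has a new six-membered ring of C1, O8, C3, C7, C6 and C4, spanned between C3 and C4 by the former furan oxygen. C3 now bears the bromine and two oxygens, and C1 keeps its hydrogen and vinyl group. On geometries from B3LYP-D3(BJ)/def2-SVP throughout: electronic energies in the gas phase, with barriers from the separated molecules. From B3LYP-D3(BJ)/def2-SVP to B3LYP-D3(BJ)/def2-TZVP this step's barrier goes from 25.7 kcal/mol to 28.5 kcal/mol: by +2.8 kcal/mol. For that change the class's median is +3.9 kcal/mol over 638 steps computed alike; eight of ten lie between +3.0 kcal/mol and +4.9 kcal/mol; this step lies under the lower end of that span. What to allow for on a next step of this class computed alike: 1.0 kcal/mol around the barrier at B3LYP-D3(BJ)/def2-SVP with the class's median added, as in eight of ten or more of these steps. For this step the sum did not come within the allowance: 29.6 kcal/mol, 1.1 kcal/mol from its barrier at B3LYP-D3(BJ)/def2-TZVP.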